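In `CC(=O)/[CH:3]=[CH:2]/[CH2:4][Si:7](F)(F)F>>CC(=O)[C@@H:3]([CH:2]=[CH2:4])[Si:7](F)(F)F`, Si7-C3 forms and Si7-C4 breaks. Along the carbon chain, C4-C2 rises to a double bond and C2-C3 drops to a single bond. The silicon with its three fluorines starts on the methylene end, C4, and finishes on C3, the carbon that carries the ketone group. Nothing is added and nothing leaves: the two structures hold the same atoms. As drawn, from left to right, this step is a 1,3-silyl shift of an allylsilane. At the saddle point the shape is s-cis: the oxygen of the non-reacting carbonyl group lies on the same side of its bond to C3 as the double bond C2-C3.

The saddle point and the minima on both sides were optimised at B3LYP-D3(BJ)/def2-SVP in the gas phase, and each other level in this account is a single point on those geometries. A chemist planning around this step wants two answers. How high is the barrier for carrying the silicon across from C4 to C3? And how far does that figure differ from one level to the next?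

Unless something else is named, barriers are counted from the reactant at its lowest located minimum and given in electronic energy, in the gas phase, at B3LYP-D3(BJ)/def2-SVP. On that footing the calculation arrives at a 41.6 kcal/mol barrier at B3LYP-D3(BJ)/def2-SVP in the gas phase, in electronic energy, above the reactant at its lowest located minimum. For the two ends of the step, there is a reaction energy of 3.7 kcal/mol at B3LYP-D3(BJ)/def2-SVP in the gas phase, in electronic energy, between the reactant and the product, each at its lowest located minimum.

That is the reference for everything that comes next. I take the other levels in two groups: the pair that share one basis set, then the three that share another.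

The pair comes first, starting with the level that carries no dispersion term. Here the step shows a 44.7 kcal/mol barrier at B3LYP/6-31G(d)//B3LYP-D3(BJ)/def2-SVP in the gas phase, in electronic energy, above the reactant at its lowest located minimum. Alongside it stands a reaction energy of 6.0 kcal/mol at B3LYP/6-31G(d)//B3LYP-D3(BJ)/def2-SVP in the gas phase, in electronic energy, between the reactant and the product, each at its lowest located minimum. In electronic energy in the gas phase, the change from B3LYP-D3(BJ)/def2-SVP to B3LYP/6-31G(d)//B3LYP-D3(BJ)/def2-SVP raises the barrier, counted from the reactant at its lowest located minimum, by 3.1 kcal/mol.

Now the partner level, which carries the dispersion term. This calculation reports a 42.9 kcal/mol barrier at B3LYP-D3(BJ)/6-31G(d)//B3LYP-D3(BJ)/def2-SVP in the gas phase, in electronic energy, above the reactant at its lowest located minimum. With it comes a reaction energy of 3.9 kcal/mol at B3LYP-D3(BJ)/6-31G(d)//B3LYP-D3(BJ)/def2-SVP in the gas phase, in electronic energy, between the reactant and the product, each at its lowest located minimum. In electronic energy in the gas phase, the change from B3LYP-D3(BJ)/def2-SVP to B3LYP-D3(BJ)/6-31G(d)//B3LYP-D3(BJ)/def2-SVP raises the barrier, counted from the reactant at its lowest located minimum, by 1.3 kcal/mol.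

That leaves the three that share the other basis set, each with a functional of its own. The first of them gives a 41.1 kcal/mol barrier at M06-2X/def2-TZVP//B3LYP-D3(BJ)/def2-SVP in the gas phase, in electronic energy, above the reactant at its lowest located minimum. Beside that barrier sits a reaction energy of 4.0 kcal/mol at M06-2X/def2-TZVP//B3LYP-D3(BJ)/def2-SVP in the gas phase, in electronic energy, between the reactant and the product, each at its lowest located minimum. In electronic energy in the gas phase, the change from B3LYP-D3(BJ)/def2-SVP to M06-2X/def2-TZVP//B3LYP-D3(BJ)/def2-SVP moves the barrier, counted from the reactant at its lowest located minimum, by 0.5 kcal/mol: the two values count as about the same.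

The second yields a 42.2 kcal/mol barrier at ωB97M-V/def2-TZVP//B3LYP-D3(BJ)/def2-SVP in the gas phase, in electronic energy, above the reactant at its lowest located minimum. The two ends of the step then show a reaction energy of 4.1 kcal/mol at ωB97M-V/def2-TZVP//B3LYP-D3(BJ)/def2-SVP in the gas phase, in electronic energy, between the reactant and the product, each at its lowest located minimum. In electronic energy in the gas phase, the change from B3LYP-D3(BJ)/def2-SVP to ωB97M-V/def2-TZVP//B3LYP-D3(BJ)/def2-SVP moves the barrier, counted from the reactant at its lowest located minimum, by 0.6 kcal/mol: the two values count as about the same.

The third of the group has a 43.7 kcal/mol barrier at ωB97X-D/def2-TZVP//B3LYP-D3(BJ)/def2-SVP in the gas phase, in electronic energy, above the reactant at its lowest located minimum. Its entry for the two ends is a reaction energy of 5.0 kcal/mol at ωB97X-D/def2-TZVP//B3LYP-D3(BJ)/def2-SVP in the gas phase, in electronic energy, between the reactant and the product, each at its lowest located minimum. In electronic energy in the gas phase, the change from B3LYP-D3(BJ)/def2-SVP to ωB97X-D/def2-TZVP//B3LYP-D3(BJ)/def2-SVP raises the barrier, counted from the reactant at its lowest located minimum, by 2.1 kcal/mol.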